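`CC[C:1]1=[C:10](F)[C:8](=[O:3])[C:6](=[O:9])[O:7]1>>CC[C:1]([C:10](F)=[C:8]=[O:3])=[O:7].[C-:6]#[O+:9]`

`CC(C)(C)O[C:1]1=[C:10](F)[C:8](=[O:3])[C:6](=[O:9])[O:7]1>>CC(C)(C)O[C:1]([C:10](F)=[C:8]=[O:3])=[O:7].[C-:6]#[O+:9]`

The pair shown is made of two reactions of a single class: from left to right as drawn, a loss of carbon monoxide from a furan-2,3-dione to an alpha-oxoketene each time.

Both the ethyl member and the tert-butoxy member start from one molecule with the same five-membered ring: C1, C10, C8, C6 and O7, with fluorine on C10, a ketone oxygen O3 on C8 and a carbonyl oxygen O9 on C6. Both right-hand sides hold two molecules: carbon monoxide, made of C6 and O9, and an open chain running from O7 through C1 and C10 to C8 and O3. Two bonds break, O7-C6 and C6-C8. No new connection between atoms appears; what the right-hand side has in their place are multiple bonds. O7-C1 is a double bond there, and so is C8-C10. C6-O9, double in the ring, is a triple bond in carbon monoxide. C10-C1, double in the ring, is a single bond in the open chain. The one group that is changed sits on C1: ethyl in one member, tert-butoxy in the other, on both sides of the arrow. C1 is itself an atom whose bonds change, and it stands next to O7, one end of a broken bond.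

Which member has the lower, that is the more negative, reaction energy is said only for differences above 1.0 kcal/mol; right-hand side less left-hand side, taken between the separate, relaxed molecules of the two sides: that is either member's reaction energy; the four numbers rest on the structures optimised at B3LYP-D3(BJ)/def2-SVP, on which the harmonic frequencies are computed at the same level; neither the level nor the medium changes: each number is a reaction energy at B3LYP-D3(BJ)/def2-SVP in the gas phase; in the zero-point-corrected energy each molecule's electronic energy is raised by the zero-point energy of its harmonic vibrations.

The reaction energies in electronic energy are 27.9 kcal/mol (the ethyl member) and 15.9 kcal/mol (the tert-butoxy member): a difference of 12.0 kcal/mol, and the tert-butoxy member lies lower.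

In the zero-point-corrected energy the reaction energy of the ethyl member is 23.3 kcal/mol and that of the tert-butoxy member 12.1 kcal/mol, so that the tert-butoxy member lies 11.2 kcal/mol lower.

Subtracting the ethyl member's reaction energy from the tert-butoxy member's gives the energy of a formal exchange: the tert-butoxy member's reaction forwards, the ethyl member's backwards.

The step from electronic energy to the zero-point-corrected energy changes the reaction energy of the ethyl member by -4.6 kcal/mol and that of the tert-butoxy member by -3.8 kcal/mol: the difference goes from -12.0 kcal/mol to -11.2 kcal/mol, a change of 0.8 kcal/mol.

From 235 reactions of this class 341 pairs were formed and counted: a reaction energy shifts by 4.3 kcal/mol in the median, a difference by 0.1 kcal/mol (sizes only); eight in ten differences change by 0.2 kcal/mol at most; ranking is possible in electronic energy for 196 pairs: in the zero-point-corrected energy the ranking comes out the same in 193, opposite in none, too close to call in 3; that count includes this pair.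

Given a further pair from this class, take the difference in the zero-point-corrected energy to be its value in electronic energy: within 0.2 kcal/mol of that value eight times out of ten; the ranking is kept in 193 of 196 ranked pairs; one reaction energy alone shifts by 4.3 kcal/mol in the median, at least double the 0.1 kcal/mol of a difference; what is measured is the change of the kind of energy, not the error of the harmonic treatment.

For this pair the rule is off by 0.8 kcal/mol, a miss outside the 0.2 kcal/mol that covers eight pairs in ten; the ranking is the same both times: the tert-butoxy member lies lower in electronic energy and in the zero-point-corrected energy.

How often such an estimate holds was counted on some computed cases of the class; for further cases it may hold less often.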